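Start with what you can read off the drawing: `CO[c:7]1[cH:1][cH:2]oc(=O)[cH:8]1.C[C:4]#[CH:5]>>CO[C:7]1=[CH:1][C@H:2]2OC(=O)[C@@H:8]1[CH:5]=[C:4]2C`. What sits on the reacting atoms? C7 carries a methoxy group and is bonded to C1 and C8. C2 is bonded to the ring oxygen, and C8 is bonded to the carbonyl carbon of the lactone. On the alkyne, C4 carries a methyl group and C5 carries a hydrogen. Two bonds form, C8-C5 and C2-C4, and no bond breaks in this step. In the product as drawn, C7-C1 is a double bond, C1-C2 and C7-C8 are single bonds, and C4-C5 has dropped from a triple to a double bond. The step drawn here, read from left to right, is a Diels-Alder reaction of a 2-pyrone with an alkyne.

What would you expect from these structures alone? The forecaster reasoned that both new bonds would be forming at one saddle, with no intermediate along the way, so the path should run in a single stage. It reasoned that the methoxy group on C7 would enrich C8, and that the methyl group on C4 would push electron density toward C5. The forecaster expected C8-C5 to advance first and C2-C4 to catch up at the crossing of the saddle. It reasoned that the pyrone would have to give up its conjugation and pyramidalize at C2 and C8. The forecaster expected the alkyne to offer only weak matching, so the transition state should gain no strong stabilization. The forecaster judged that these costs would set the height of the barrier. The forecaster judged that a moderate reaction energy would place the transition state centrally between the complex and the product.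

Now follow the path. Two conventions come first. Barriers are counted from the complex of the two partners; unless something else is named they are given in electronic energy, in the gas phase, at B3LYP-D3(BJ)/def2-SVP. Also, the bond orders are of Wiberg's kind, in the IAO basis.

Keep your eye on the pairs C8, C5 and C2, C4. At 2% of the stretch of the path in which the bonds change the electronic energy at B3LYP-D3(BJ)/def2-SVP in the gas phase is 16.3 kcal/mol above the complex of the two partners, with C8-C5 at 2.58 Å (bond order 0.06), C2-C4 at 2.61 Å (0.05).

Where does the transition state lie? The transition state lies at 42% of the stretch of the path in which the bonds change. The climb to that saddle comes out as a 33.6 kcal/mol barrier in electronic energy above the complex of the two partners at ωB97M-V/def2-TZVP//B3LYP-D3(BJ)/def2-SVP in the gas phase, beside a 30.5 kcal/mol barrier in electronic energy above the complex of the two partners at B3LYP-D3(BJ)/def2-SVP in the gas phase. The blind forecast of 28.0 kcal/mol for the barrier in electronic energy above the complex of the two partners at B3LYP-D3(BJ)/def2-SVP in the gas phase came out 2.5 kcal/mol too low.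

How far have the forming bonds come at that saddle? The blind forecast that the transition state would be central does not hold: the two forming bonds have made 36% of their change in bond order at the transition state, on average: by that measure (under 40% early, over 60% late) it is early; where it lies on the way, in per cent of the stretch, is another measure.

And do the two new bonds change together or one after the other? C8-C5 is half changed at 52% of the stretch of the path in which the bonds change, and C2-C4 is half changed at 51% of that stretch. C2-C4 and C8-C5 are about equally far along at the transition state. The blind forecast that C8-C5 would change before C2-C4 along the path stays open: the calculation does not settle it.

As to the shape of the path, the forecast that the path would run in one stage holds: the path runs in one stage.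

Now look again at C8-C5 and C2-C4. At 96% of the stretch of the path in which the bonds change the electronic energy at B3LYP-D3(BJ)/def2-SVP in the gas phase is 12.0 kcal/mol below the complex of the two partners, with C8-C5 at 1.68 Å (bond order 0.91), C2-C4 at 1.62 Å (0.92).

At 96% of that stretch the path is not yet at its end: the energy there lies 12.1 kcal/mol above the minimum at the product end of the path. The calculation gives a reaction energy in electronic energy between the minima at the two ends of the path at B3LYP-D3(BJ)/def2-SVP in the gas phase that comes to -24.1 kcal/mol.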